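Look at the reactant `N#CC[C:4]#[C:8][CH2:3][O:6][CH:9]=[CH2:7]` with me and see what sits where. O6 joins two carbon pieces. On one side stands the methylene C3, which leads into the triple bond of C8 and C4, and C4 carries a cyanomethyl group. On the other side stands a vinyl group, C9 and then the terminal C7. What must happen to reach `N#CC[C:4]([CH2:7][CH:9]=[O:6])=[C:8]=[CH2:3]`? C7-C4 forms and O6-C3 breaks. C9-O6 rises to a double bond, and so does C3-C8. C7-C9 drops to a single bond, and C4-C8 drops from a triple to a double bond. At the transition state the reacting atoms form a ring of six atoms.

What would you say without a computer? The forecaster reasoned that the chain must wind into the ring and that a strong carbon-oxygen single bond must partly break while the new carbon-carbon bond is still weak. It reasoned that an alkyne should cost somewhat more than an alkene because the linear carbon has to bend. For the reaction energy it expected a clear gain from making the carbonyl group, and it thought that part of that gain would be returned because an allene results.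

Now a convention for you: energies are given in electronic energy at ωB97M-V/def2-TZVP//B3LYP-D3(BJ)/def2-SVP in the gas phase, unless something else is named, and a barrier is counted from the minimum at the reactant end of the path. For this saddle point the calculation finds a 31.2 kcal/mol barrier in electronic energy above the minimum at the reactant end of the path at ωB97M-V/def2-TZVP//B3LYP-D3(BJ)/def2-SVP in the gas phase. On the height of the climb, the blind forecast of 31.0 kcal/mol for the barrier in electronic energy above the minimum at the reactant end of the path at ωB97M-V/def2-TZVP//B3LYP-D3(BJ)/def2-SVP in the gas phase was 0.2 kcal/mol too low, which counts as a hit. The blind forecast of -13.0 kcal/mol for the reaction energy in electronic energy between the minima at the two ends of the path at ωB97M-V/def2-TZVP//B3LYP-D3(BJ)/def2-SVP in the gas phase was 9.0 kcal/mol too high.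

Which other numbers carry the same name? Walk through the kinds of energy. Going from electronic energy to electronic energy with zero-point energy at B3LYP-D3(BJ)/def2-SVP in the gas phase lowers the barrier, counted from the minimum at the reactant end of the path, by 1.6 kcal/mol. Next, going from electronic energy to enthalpy at B3LYP-D3(BJ)/def2-SVP in the gas phase lowers the barrier, counted from the minimum at the reactant end of the path, by 2.0 kcal/mol. With the harmonic entropy included, going from electronic energy to free energy (harmonic, 1 atm) at B3LYP-D3(BJ)/def2-SVP in the gas phase moves the barrier, counted from the minimum at the reactant end of the path, by 0.3 kcal/mol, which counts as about the same. What is the treatment of low modes after Grimme? Each vibration's entropy is placed between that of a harmonic oscillator and that of a free rotor, closer to the rotor the softer the vibration is, while zero-point energy and enthalpy stay harmonic. With it you obtain a 30.5 kcal/mol barrier in free energy (low modes after Grimme, 1 atm) above the minimum at the reactant end of the path at ωB97M-V/def2-TZVP//B3LYP-D3(BJ)/def2-SVP in the gas phase. At the other standard state stands a 30.5 kcal/mol barrier in free energy (low modes after Grimme, 1 M) above the minimum at the reactant end of the path at ωB97M-V/def2-TZVP//B3LYP-D3(BJ)/def2-SVP in the gas phase.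

Then keep the geometries and change the level: the barrier in electronic energy above the minimum at the reactant end of the path in the gas phase, always with the saddle point and the minima on both sides as optimised at B3LYP-D3(BJ)/def2-SVP, comes to 27.3 kcal/mol at B3LYP-D3(BJ)/def2-SVP, 25.0 kcal/mol at B3LYP-D3(BJ)/6-31G(d), 31.5 kcal/mol at M06-2X/6-311+G(d,p), 32.8 kcal/mol at M06-2X/def2-TZVP and 31.2 kcal/mol at ωB97M-V/def2-TZVP. Finally put a solvent model around the molecule: going from the gas phase to the SMD (solvation model based on density) continuum model of acetonitrile at B3LYP-D3(BJ)/def2-SVP, in electronic energy, moves the barrier, counted from the minimum at the reactant end of the path, by 0.4 kcal/mol, which counts as about the same, and going from the gas phase to the SMD (solvation model based on density) continuum model of toluene at B3LYP-D3(BJ)/def2-SVP, in electronic energy, moves the barrier, counted from the minimum at the reactant end of the path, by 0.1 kcal/mol, which counts as about the same.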